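The question: follow the step below from the reactant end of its path to the product end, and state where its transition state lies and how high its barrier stands.

The step as drawn is `C[BH-:9](C)[O+:2]=[C:7](C)c1cccc(Cl)c1>>C[B:9](C)[O:2][C@@H:7](C)c1cccc(Cl)c1`. On the left, B9 carries two methyl groups and H9, and it bears a formal negative charge. Its fourth bond goes to O2, which bears a formal positive charge and is joined to C7 by a double bond. C7 itself carries a methyl group and a phenyl ring with a chlorine atom in the meta position, and no hydrogen stands on it. The drawn chain from H9 to C7 runs through B9 and O2.

As drawn, from left to right, this step is a hydride shift from boron to carbon in the Lewis adduct of a borane and a carbonyl compound.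

On the right, the former H9 stands on C7, which now holds four different groups and is drawn as a stereocentre: the former H9, O2, the methyl group and the chlorophenyl ring. B9 keeps its two methyl groups and its bond to O2, and both formal charges are gone. The drawing therefore asks for two changes at H9: H9-C7 forms and B9-H9 breaks. By bond order is meant the Wiberg bond order in the IAO basis. As drawn, C7-O2 drops to a single bond, and B9-O2 is drawn single on both sides.

What remains open is where the transition state comes, how much of the bond change it holds and how high it stands. What follows is electronic energy at B3LYP-D3(BJ)/def2-SVP in the gas phase wherever nothing else is named, with each barrier counted from the minimum at the reactant end of the path.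

Where does the transition state lie? The transition state comes at 16% of the stretch of the path in which the bonds change. The bonds to look at there are H9-C7 and B9-H9. 16% into the stretch of the path in which the bonds change, the electronic energy at B3LYP-D3(BJ)/def2-SVP in the gas phase stands at 12.8 kcal/mol above the minimum at the reactant end of the path; H9-C7 is 1.93 Å long (bond order 0.10), B9-H9 is 1.27 Å long (0.78).

How far have the two drawn bonds come at that saddle point? The two forming and breaking bonds have made 14% of their change in bond order at the transition state, on average: by that measure (under 40% early, over 60% late) it is early; where it lies on the way, in per cent of the stretch, is another measure.

How high is the barrier? The calculation gives a barrier of 12.8 kcal/mol in electronic energy above the minimum at the reactant end of the path at B3LYP-D3(BJ)/def2-SVP in the gas phase. Beside it stands a barrier of 11.6 kcal/mol in electronic energy above the minimum at the reactant end of the path at ωB97M-V/def2-TZVP//B3LYP-D3(BJ)/def2-SVP in the gas phase.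

Along the path the bonds change in one stage. Look again at H9-C7 and B9-H9. 98% into the stretch of the path in which the bonds change, the electronic energy at B3LYP-D3(BJ)/def2-SVP in the gas phase stands at 17.4 kcal/mol below the minimum at the reactant end of the path; H9-C7 is 1.12 Å long (bond order 0.86), B9-H9 is 1.99 Å long (0.04). At 98% of that stretch the path is not yet at its end: the energy there lies 20.3 kcal/mol above the minimum at the product end of the path. The step has a reaction energy of -37.7 kcal/mol in electronic energy between the minima at the two ends of the path at B3LYP-D3(BJ)/def2-SVP in the gas phase.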